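The reactant `N[C:1]1([C:2]2(O)C[CH:7]2[CH3:6])C[NH:8]1` joins two three-membered rings through the C2-C1 bond. C1 belongs to an aziridine, whose ring nitrogen is N8, and it also bears an amino group. C2 belongs to a cyclopropane and bears a hydroxy group. C7 is the ring carbon next to C2 that carries the methyl group C6, and H6 is one of the hydrogens on C6. In the product `N/[C:1](C[NH2:8])=[C:2](\O)C[CH:7]=[CH2:6]` neither ring remains.

Set side by side, the two drawings fix the bookkeeping. N8-H6 forms. C6-H6 breaks, C7-C2 breaks and N8-C1 breaks. C7-C6 rises to a double bond, giving a terminal alkene, and C2-C1 rises to a double bond that carries the hydroxy and amino groups. The six reacting atoms H6, C6, C7, C2, C1 and N8 close a ring of six at the transition state.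

From the structures alone, the forecaster reasoned that opening two small rings at once would release a great deal of energy. It reasoned that this release should place the transition state close to the reactant in character and should bring the barrier down. Against that, the forecaster thought the strong bond between a methyl carbon and its hydrogen would cost something. The forecaster assumed that the amino and hydroxy groups would add only limited help. For the geometry, it expected the breaking bond to hydrogen to be stretched only moderately, and it expected the forming bond to nitrogen to be somewhat longer than that. Counted by change in bond order, the forecaster expected C6-H6 to be further along than N8-H6.

What does the saddle point look like? The calculation gives 1.54 Å for N8-H6 and 1.22 Å for C6-H6 and 1.84 Å for C7-C2 and 2.36 Å for N8-C1 at the transition state. On the forming bond to nitrogen: the forecast of 1.38 Å for N8-H6 was 0.16 Å too short. On the breaking bond to carbon: the forecast of 1.32 Å for C6-H6 was 0.10 Å too long, which counts as a hit.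

How far each bond has changed calls for bond orders, and the charges are IAO charges and the bond orders are of Wiberg's kind, in the IAO basis, at B3LYP-D3(BJ)/def2-SVP on the data set's geometries. For the hydrogen transfer, C6-H6 has made 35% of its change in bond order at the transition state, and N8-H6 has made 32% of its change in bond order. On these two bonds: the blind forecast that C6-H6 would be further along than N8-H6 at the transition state stays open: the calculation does not settle it. For the cyclopropane bond, C7-C2 has made 44% of its change in bond order at the transition state. For the aziridine bond, N8-C1 has made 77% of its change in bond order. Set against the cyclopropane bond, at the transition state, N8-C1 is further along than C7-C2, and against the transfer of hydrogen, N8-C1 is further along than C6-H6 at the transition state. The nitrogen that is leaving C1 carries, by the calculation, a charge of -0.60 e on N8 at the transition state, beside a charge of 0.14 e on C1. For the two carbon-carbon bonds, the calculation gives a C2-C1 bond order of 1.28 and a C7-C6 bond order of 1.19. Over all four, on average the four forming and breaking bonds stand at 47% of their change in bond order, and the saddle point is central.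

The energies come next, and what follows is electronic energy at B3LYP-D3/TZVP in the gas phase wherever nothing else is named, with each barrier counted from the reactant as the data set optimised it on its own. Bond orders and charges are ours, at B3LYP-D3(BJ)/def2-SVP on the geometries of the RGD1 data set; the energies are that set's own, at B3LYP-D3/TZVP; the set assigned the saddle point to this reaction with a trained classifier, and it reports no path followed from it at a DFT level. The calculation gives a barrier of 41.8 kcal/mol in electronic energy at B3LYP-D3/TZVP in the gas phase (above the reactant as the data set optimised it on its own). On the height of the barrier: the blind forecast of 33.0 kcal/mol for the barrier in electronic energy at B3LYP-D3/TZVP in the gas phase (above the reactant as the data set optimised it on its own) was 8.8 kcal/mol too low. For the two sides, the calculation gives a reaction energy in electronic energy at B3LYP-D3/TZVP in the gas phase (between the molecules of the two sides, each as the data set optimised it on its own) that comes to -23.4 kcal/mol. For the way back, the calculation gives a 65.2 kcal/mol reverse barrier in electronic energy at B3LYP-D3/TZVP in the gas phase (above the product as the data set optimised it on its own).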